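`CO[C:6]1=[CH:9][CH:3]=[CH:5]C1.N#C[C:4]#[CH:2]`

A methoxy group on C6 and a cyano group on C4 are the two substituents at the reacting atoms of `CO[C:6]1=[CH:9][CH:3]=[CH:5]C1.N#C[C:4]#[CH:2]>>CO[C@@:6]12C[C@@H:5]([CH:3]=[CH:9]1)[C:4](C#N)=[CH:2]2`. The step drawn here, read from left to right, is a Diels-Alder reaction with an alkyne as the dienophile.

What is the diene? It is `CO[C:6]1=[CH:9][CH:3]=[CH:5]C1`, a five-membered carbon ring with two double bonds, C6-C9 and C3-C5, joined through the single bond C9-C3. The remaining ring member is an unlabelled methylene carbon, bonded to both C5 and C6. The diene ends are C6 and C5. C6 bears the methoxy group through its oxygen and has no hydrogen, while C5, C3 and C9 each bear one hydrogen.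

What is the dienophile? It is `[CH:2]#[C:4]C#N`, an alkyne with its triple bond between C2 and C4. C4 bears the cyano group and C2 bears one hydrogen. The carbon-nitrogen triple bond of the cyano group is the same on both sides of the arrow.

Which end meets which? C6-C2 forms, joining the diene end with the methoxy group to the alkyne carbon with the hydrogen. C5-C4 forms, joining the other diene end to the alkyne carbon with the cyano group. Two bonds form and none breaks. At the saddle point the reacting atoms form a ring of six.

What becomes of the bonds between them? C6-C9 drops to a single bond. C3-C5 drops to a single bond. C9-C3 rises to a double bond. C2-C4 drops to a double bond.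

What is new in the product? `CO[C@:6]12[CH:9]=[CH:3][C@H:5](C1)[C:4](C#N)=[CH:2]2` holds a new six-membered ring, bridged across C6 and C5 by the methylene carbon. C6 now bears no double bond and keeps its methoxy group, and C5 keeps its hydrogen. C4 keeps the cyano group on a carbon-carbon double bond.

B3LYP-D3(BJ)/def2-SVP, gas phase, for energies, geometries and harmonic frequencies alike; in this class two molecules meet at the saddle point, and both barriers count from the separated molecules. The energy that vibrations keep at absolute zero, the zero-point energy, differs between starting point and saddle point: that difference is added. The barrier goes from 11.2 kcal/mol in electronic energy to 12.2 kcal/mol with zero-point energy: by +1.0 kcal/mol. 78 reactions counted for the class: a median correction of +1.0 kcal/mol, four in five between +0.6 kcal/mol and +1.2 kcal/mol. Adding 1.0 kcal/mol to the electronic barrier of each of these reactions gave the one with zero-point energy to within 0.4 kcal/mol in at least four cases in five: the margin to keep. Here: 12.2 kcal/mol by the sum, 12.2 kcal/mol by the calculation: 0.0 kcal/mol apart, inside the margin.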